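As a synthetic chemist I start with what hangs on each reacting atom. The azide `CC(C)[N:1]=[N+:6]=[N-:3]` has an isopropyl group on N1, and N1 is joined to N6, the middle nitrogen, which carries the formal plus charge. N3, at the other end of the chain, carries the formal minus charge and has no group on it at all. The alkene `N#C[C:4](C#N)=[CH2:2]` is lopsided: C4 carries two cyano groups, while C2 is a plain methylene end with two hydrogens and nothing else.

Put the two together and the drawing reads `CC(C)[N:1]=[N+:6]=[N-:3].N#C[C:4](C#N)=[CH2:2]>>CC(C)[N:1]1[N:6]=[N:3][C:4](C#N)(C#N)[CH2:2]1`. The product `CC(C)[N:1]1[N:6]=[N:3][C:4](C#N)(C#N)[CH2:2]1` is a ring of five atoms, running N1, N6, N3, C4, C2 around it, with the isopropyl group still on N1 and both cyano groups still on C4. The product carries no formal charges, and N6 and N3 are joined there by a drawn double bond. Two bonds form, N1-C2 and N3-C4. C2-C4 drops to a single bond, and N1-N6 drops to a single bond. Note how the ring joins the substituted nitrogen N1 to the plain methylene end, and the bare nitrogen N3 to the carbon with the two cyano groups. C4 ends up with no hydrogen on it: its four neighbours are N3, C2 and the two cyano carbons. The isopropyl group and the cyano groups appear unchanged on both sides of the arrow.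

The step drawn here, read from left to right, is a 1,3-dipolar cycloaddition of an azide to an alkene. What the drawing cannot tell me is where the top of the path lies, how high it stands and in what sequence the two new bonds appear.

Now to the calculation. Unless the sentence names something else, read every energy as electronic energy at B3LYP-D3(BJ)/def2-SVP in the gas phase and every barrier as measured from the complex of the two partners. By bond order is meant the Wiberg bond order in the IAO basis.

The atoms to watch are N1 and C2 in one pair, N3 and C4 in the other. 23% into the stretch of the path in which the bonds change, the electronic energy at B3LYP-D3(BJ)/def2-SVP in the gas phase stands at 8.7 kcal/mol above the complex of the two partners; N1-C2 is 2.19 Å long (bond order 0.20), N3-C4 is 2.70 Å long (0.07).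

Where on the path does the transition state lie? The transition state lies at 45% of the stretch of the path in which the bonds change. Is that early or late? Early or late is judged here by the bond orders: on average the two forming bonds have come 36% of their way at the transition state (early under 40%, late over 60%), which makes it early; the place on the way, in per cent of the stretch, is a second measure. How high does it stand? The calculation gives a 13.4 kcal/mol barrier in electronic energy above the complex of the two partners at B3LYP-D3(BJ)/def2-SVP in the gas phase. Beside it stands a 16.2 kcal/mol barrier in electronic energy above the complex of the two partners at ωB97M-V/def2-TZVP//B3LYP-D3(BJ)/def2-SVP in the gas phase.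

Do N1-C2 and N3-C4 form together, or one after the other? Along the path N3-C4 lags behind N1-C2. N1-C2 is half changed at 45% of the stretch of the path in which the bonds change, and N3-C4 is half changed at 68% of that stretch. The path has a single stage.

Back to N1-C2 and N3-C4 once more. 98% into the stretch of the path in which the bonds change, the electronic energy at B3LYP-D3(BJ)/def2-SVP in the gas phase stands at 8.1 kcal/mol below the complex of the two partners; N1-C2 is 1.49 Å long (bond order 0.95), N3-C4 is 1.68 Å long (0.81). The point at 98% of that stretch is not the path's end: its energy stands 3.9 kcal/mol above the minimum at the product end of the path. The computed step has a reaction energy that comes to -12.0 kcal/mol in electronic energy between the minima at the two ends of the path at B3LYP-D3(BJ)/def2-SVP in the gas phase.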